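`FC(F)(F)[C:4]1=[CH:9][C@@H:3](C2CC2)[O:2]1>>FC(F)(F)[C:4](/[CH:9]=[CH:3]/C1CC1)=[O:2]`

`O=[N+]([O-])c1ccc([C@H:3]2[CH:9]=[C:4](C(F)(F)F)[O:2]2)cc1>>O=[N+]([O-])c1ccc(/[CH:3]=[CH:9]/[C:4](C(F)(F)F)=[O:2])cc1`

As drawn, from left to right, either reaction is a four-electron ring opening of a 2H-oxete.

In both the cyclopropyl member and the 4-nitrophenyl member the same ring opens, and it carries the same trifluoromethyl group. Each starting material is a four-membered ring of one oxygen and three carbons, with one double bond in the ring. Reading round it, O2 is bonded to C3 and to C4, and a double bond joins C4 to C9. C4 carries the trifluoromethyl group, C9 carries one hydrogen, and C3 is the saturated ring carbon, a stereocentre with one hydrogen and the group that varies.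

One bond breaks: O2-C3. No bond forms between atoms that were unbonded. The rest is a reshuffle along the ring: O2-C4 rises to a double bond, C9-C3 rises to a double bond, and C4-C9 drops to a single bond. The open chain then runs from O2 through C4 and C9 to C3.

The one group that is changed sits directly on C3, an atom that loses a bond. In the cyclopropyl member that group is a cyclopropyl ring; in the 4-nitrophenyl member it is a benzene ring with a nitro group para to the point of attachment.

Each product is a trifluoromethyl ketone, with C4 as the carbonyl carbon and O2 as its oxygen. C9 and C3 are the two carbons of a trans alkene beside that carbonyl, and the varied group stays on C3.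

The barriers are given in electronic energy, in the gas phase; no structure is optimised anew for either level: the geometries are those of B3LYP-D3(BJ)/def2-SVP; a gap is called only where it is larger than 1.0 kcal/mol; the two barriers have the same kind of zero: the reactant at its lowest located minimum.

The barriers at B3LYP-D3(BJ)/def2-SVP are 17.5 kcal/mol for the cyclopropyl member and 17.5 kcal/mol for the 4-nitrophenyl member, alike to the tenth and so too close to call.

At ωB97M-V/def2-TZVP one finds a barrier of 20.4 kcal/mol for the cyclopropyl member and of 21.5 kcal/mol for the 4-nitrophenyl member; the gap is 1.1 kcal/mol, and the lower barrier is the cyclopropyl member's.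

Between B3LYP-D3(BJ)/def2-SVP and ωB97M-V/def2-TZVP the two barriers move by +2.9 kcal/mol (the cyclopropyl member) and +4.0 kcal/mol (the 4-nitrophenyl member); the 4-nitrophenyl member's barrier less the cyclopropyl member's makes a gap of 0.0 kcal/mol before the change and of +1.1 kcal/mol after, a move of 1.1 kcal/mol.

Taking the counted pairs of the class together, 368 pairs of 264 reactions, the sizes of the moves have these medians: 3.5 kcal/mol for a barrier, 0.3 kcal/mol for a gap; for eight of ten gaps the move is 1.5 kcal/mol or less; the order that is called at B3LYP-D3(BJ)/def2-SVP, in 296 pairs, stands at ωB97M-V/def2-TZVP in 279, is turned round in none and is too close to call in 17; the count takes in this pair too.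

If a further pair of this class is in question, the gap at B3LYP-D3(BJ)/def2-SVP carries over to ωB97M-V/def2-TZVP as it is, within 1.5 kcal/mol in eight cases of ten; a barrier by itself moves by 3.5 kcal/mol in the median, at least twice as far as a gap (0.3 kcal/mol); how true either level is lies outside these numbers.

The gap of this pair moves by 1.1 kcal/mol, which lies within the 1.5 kcal/mol that covers eight cases of ten; and an order that cannot be called at B3LYP-D3(BJ)/def2-SVP is called at ωB97M-V/def2-TZVP: the lower barrier is the cyclopropyl member's.

How often such an estimate holds was counted on some computed cases of the class; for further cases it may hold less often.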